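`N#CC/[C:4]([CH2:7]C#N)=[O+:8]/[O-:6]`

How does the barrier of this hydrogen shift in a carbonyl oxide depend on the level of the calculation?

Let us begin with the drawing, where two cyanomethyl groups sit on the carbonyl carbon C4: `N#CC/[C:4]([CH2:7]C#N)=[O+:8]/[O-:6]>>N#CC/[C:4](=[CH:7]/C#N)[O:8][OH:6]`. As drawn, from left to right, this step is a 1,4-shift of a hydrogen from the syn alkyl group of a carbonyl oxide to its end oxygen.

The reactant `N#CC[C:4]([CH2:7]C#N)=[O+:8][O-:6]` has a double bond from C4 to O8, which bears the formal positive charge, and O8 is joined to the end oxygen O6, which bears the formal negative charge. C7 is the methylene carbon of one cyanomethyl group: it is bonded to C4 and carries H7, a second hydrogen and a cyano group. In the step, H7-C7 breaks and H7-O6 forms. C7-C4 rises to a double bond, and C4-O8 drops to a single bond. What is new in the product `N#C/[CH:7]=[C:4](/CC#N)[O:8][OH:6]` is a hydroperoxide end, with the former H7 on O6, and a carbon-carbon double bond at C7, which now bears one hydrogen.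

On geometries from B3LYP-D3(BJ)/def2-SVP throughout: electronic energies in the gas phase, with barriers from the reactant at its lowest located minimum. At B3LYP-D3(BJ)/def2-SVP this step's barrier is 16.6 kcal/mol, at B3LYP-D3(BJ)/def2-TZVP 17.9 kcal/mol: a move by +1.3 kcal/mol. For that change the class's median is +1.3 kcal/mol over 52 steps computed alike; eight of ten lie between +0.6 kcal/mol and +1.8 kcal/mol; this step lies inside that span. In eight of ten or more of these steps the class's median, added to the barrier at B3LYP-D3(BJ)/def2-SVP, gave the barrier at B3LYP-D3(BJ)/def2-TZVP to within 0.7 kcal/mol: on a next step of the class computed alike allow for that much. If nothing is added, this step's barrier at B3LYP-D3(BJ)/def2-SVP is 1.3 kcal/mol off the one at B3LYP-D3(BJ)/def2-TZVP; once the median is added the distance is 0.0 kcal/mol (the sum: 17.9 kcal/mol): within the allowance. This step is one of the 52 steps counted.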